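Study notes. Start with the groups on the reacting atoms, read off this drawing: `C[C@@H:6]1[CH:1]=[C:5](OC(F)(F)F)[CH2:8][C:9](=O)[O:4]1>>C/[CH:6]=[CH:1]/[C:5](OC(F)(F)F)=[CH2:8].O=[C:9]=[O:4]`.

As drawn, from left to right, this step is a retro-hetero-Diels-Alder loss of carbon dioxide from a 3,6-dihydro-2-pyranone to a diene.

C6 carries a methyl group and one hydrogen and is the stereocentre of the ring. C5, one end of the ring's carbon-carbon double bond, carries the trifluoromethoxy group through its oxygen, and C1 at the other end carries one hydrogen. C8 is a methylene carbon. C9 is the carbonyl carbon of the cyclic ester, with O4 as the ring oxygen. The left side is one molecule, `C[C@@H]1C=C(OC(F)(F)F)CC(=O)O1`, with a six-membered ring. The right side is two molecules: the open-chain diene `C=C(/C=C/C)OC(F)(F)F` and carbon dioxide, `O=C=O`.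

Two single bonds break, C8-C9 and C6-O4, and the ring is open at both places. C8-C5 rises to a double bond, and C8 is now the methylene end of the diene. C1-C6 rises to a double bond, drawn trans, with the methyl group on C6 at the far end of the diene, and the stereocentre at C6 is gone. C5-C1 drops to a single bond, the link between the two double bonds of the diene. O4-C9 rises to a double bond, and C9, O4 and the carbonyl oxygen make up the carbon dioxide.

The class is one in which one molecule becomes two; both reaction energies are taken between the separate, relaxed molecules of the two sides, the reactant side's energy being taken off the product side's; energies, geometries and harmonic frequencies alike come from B3LYP-D3(BJ)/def2-SVP, gas phase. The electronic reaction energy of this step, 0.9 kcal/mol, becomes -2.7 kcal/mol with zero-point energy: the correction amounts to -3.6 kcal/mol. Every vibration keeps some energy even at absolute zero, its zero-point energy; one molecule ends as two, so some vibrations have turned into free motion, and the product side holds less zero-point energy. Class aside, over 8,144 computed steps in which one molecule becomes two, none larger than 24 non-hydrogen atoms, the median correction is -3.8 kcal/mol, four in five from -5.0 kcal/mol to -2.4 kcal/mol; so a step of no known class is estimated by its electronic reaction energy less 3.8 kcal/mol, with 1.4 kcal/mol as the margin. Within the class, over 492 counted steps, the correction has its median at -3.6 kcal/mol; -3.9 kcal/mol to -3.3 kcal/mol holds four of five; this step lies inside that range. To estimate the reaction energy with zero-point energy of a further step of this class, take 3.6 kcal/mol off its electronic reaction energy and allow 0.3 kcal/mol (how far that range reaches from its median); a margin here is on the correction alone, not on the reaction energy's own accuracy. For this step the coarser estimate is -2.9 kcal/mol, the computed value -2.7 kcal/mol: 0.2 kcal/mol away, inside the coarser rule's margin of 1.4 kcal/mol. With the class's median, 0.9 kcal/mol less 3.6 kcal/mol, the estimate for this step, -2.7 kcal/mol, meets the computed value to the tenth; the nearer estimate is the class's.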